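`Cc1ccc([C:9](=[O:1])[N:7](C)[SiH3:5])cc1`

Let us start at the board with the neighbours of the reacting atoms. Si5 carries three hydrogens and sits on N7. N7 also carries a methyl group and is bonded to C9, the carbonyl carbon. C9 holds O1 by a double bond and bears an aryl ring with a methyl group on it. Here is the whole step: `Cc1ccc([C:9](=[O:1])[N:7](C)[SiH3:5])cc1>>Cc1ccc(/[C:9]([O:1][SiH3:5])=[N:7]\C)cc1`.

As drawn, from left to right, this step is a 1,3-shift of a silyl group from nitrogen to oxygen.

In the same step Si5-O1 forms and Si5-N7 breaks, N7-C9 gains double-bond character and C9-O1 drops to a single bond.

What should we make of this from the structures alone? The forecaster pictured silicon bridging oxygen and nitrogen in a small ring at the saddle point. It reasoned that the carbonyl oxygen would carry enough negative character to attack silicon. The forecaster concluded that five-coordinate silicon would soften the cost of that ring. For the balance between the two sides, the forecaster argued that trading the silicon-nitrogen bond for a stronger silicon-oxygen bond would pay. It judged that the loss of amide stabilisation would nearly cancel that gain, and it expected the silicon-oxygen bond to tip the balance toward the right-hand side.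

We need one convention on the board now: barriers are counted from the reactant at its lowest located minimum; unless something else is named they are given in electronic energy, in the gas phase, at ωB97M-V/def2-TZVP//B3LYP-D3(BJ)/def2-SVP.

For the climb to the saddle point, the calculation gives a barrier of 9.5 kcal/mol in electronic energy above the reactant at its lowest located minimum at ωB97M-V/def2-TZVP//B3LYP-D3(BJ)/def2-SVP in the gas phase. The blind forecast of 25.0 kcal/mol for the barrier in electronic energy above the reactant at its lowest located minimum at ωB97M-V/def2-TZVP//B3LYP-D3(BJ)/def2-SVP in the gas phase was 15.5 kcal/mol too high.

Now we go through the kinds of energy, one at a time. Zero-point energy is the vibrational energy that a molecule keeps even in its lowest state. With that term included, we write a barrier of 9.1 kcal/mol in electronic energy with zero-point energy above the reactant at its lowest located minimum at ωB97M-V/def2-TZVP//B3LYP-D3(BJ)/def2-SVP in the gas phase. Enthalpy is the next entry, with a barrier of 8.7 kcal/mol in enthalpy above the reactant at its lowest located minimum at ωB97M-V/def2-TZVP//B3LYP-D3(BJ)/def2-SVP in the gas phase. Moving on to free energy, we have a barrier of 9.5 kcal/mol in free energy (harmonic, 1 atm) above the reactant at its lowest located minimum at ωB97M-V/def2-TZVP//B3LYP-D3(BJ)/def2-SVP in the gas phase. The treatment of the low modes comes next and gives a barrier of 9.4 kcal/mol in free energy (low modes after Grimme, 1 atm) above the reactant at its lowest located minimum at ωB97M-V/def2-TZVP//B3LYP-D3(BJ)/def2-SVP in the gas phase. Then we change the standard state, which leaves us with a barrier of 9.5 kcal/mol in free energy (harmonic, 1 M) above the reactant at its lowest located minimum at ωB97M-V/def2-TZVP//B3LYP-D3(BJ)/def2-SVP in the gas phase. The same change for the other treatment gives a barrier of 9.4 kcal/mol in free energy (low modes after Grimme, 1 M) above the reactant at its lowest located minimum at ωB97M-V/def2-TZVP//B3LYP-D3(BJ)/def2-SVP in the gas phase.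

Where does the count begin? Taking the other starting point on our board, the climb comes out as a barrier of 9.5 kcal/mol in electronic energy above the minimum at the reactant end of the path at ωB97M-V/def2-TZVP//B3LYP-D3(BJ)/def2-SVP in the gas phase.

That leaves the place where the step leads. The step carries a reaction energy of 3.1 kcal/mol in electronic energy between the separate, relaxed molecules of the two sides at ωB97M-V/def2-TZVP//B3LYP-D3(BJ)/def2-SVP in the gas phase. The blind forecast of -3.0 kcal/mol for the reaction energy in electronic energy between the separate, relaxed molecules of the two sides at ωB97M-V/def2-TZVP//B3LYP-D3(BJ)/def2-SVP in the gas phase was 6.1 kcal/mol too low. The path shows a reaction energy of 3.1 kcal/mol in electronic energy between the minima at the two ends of the path at ωB97M-V/def2-TZVP//B3LYP-D3(BJ)/def2-SVP in the gas phase. The board also holds a reaction energy of 4.7 kcal/mol in electronic energy between the minima at the two ends of the path at B3LYP-D3(BJ)/def2-SVP in the gas phase.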